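In `O[CH:8]=[CH2:7].C#C[C:2](=O)[CH:9]=C>>C#C[C:2](=O)[CH2:7][CH:8](O)[CH:9]=C`, where C8-C9 and C7-C2 have to form and C2-C9 has to break, what correction does the barrier take, and what margin do I keep for a further step of its class?

The class of this step gathers steps that start from two molecules, drawn from a public data set and recomputed at one level, in each of which, as here, two carbon-carbon bonds form, a carbon-carbon bond breaks and a carbon-carbon double bond becomes a single bond. In the steps of one class the same bonds change and the same ones share an atom; the members have at most 10 non-hydrogen atoms.

Let us take the atoms one at a time, starting with the two molecules. The enol `O[CH:8]=[CH2:7]` has a hydroxyl group and one hydrogen on C8, and C7 is its methylene end. The ketone `C#C[C:2](=O)[CH:9]=C` has its carbonyl carbon at C2, and C2 carries an ethynyl group as well as a vinyl group, attached through C9. C9 bears one hydrogen and is double-bonded to a methylene end.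

Now the changes. C2-C9 breaks, and this parts the vinyl group from the carbonyl carbon. The C8-C9 bond forms between that vinyl carbon and the hydroxyl-bearing carbon of the enol. The C7-C2 bond forms between the methylene end of the enol and the carbonyl carbon. C8-C7 drops to a single bond. At the saddle point, C2, C7, C8 and C9 make up a ring of four atoms. In the product `C#C[C:2](=O)[CH2:7][CH:8](O)[CH:9]=C`, C7 is a methylene group on the carbonyl carbon, and C8 bears the hydroxyl group, one hydrogen and the vinyl group.

In this class two molecules meet at the saddle point; its barriers here are measured from the separated molecules, at B3LYP-D3(BJ)/def2-SVP, gas phase, on that level's own geometries and harmonic frequencies. Zero-point energy is what a molecule's vibrations keep at absolute zero; a barrier takes in its change from starting point to saddle point. This step's barrier is 59.0 kcal/mol in electronic energy and 59.7 kcal/mol with zero-point energy: a correction of +0.7 kcal/mol. 186 steps of the class are counted: their median correction is +0.9 kcal/mol, and four of five run from +0.1 kcal/mol to +1.5 kcal/mol; this step's correction lies inside that range. To estimate a further step of this class, add 0.9 kcal/mol to its electronic barrier and expect to be within 0.8 kcal/mol, as for at least four in five counted steps. Here: 59.0 kcal/mol plus 0.9 kcal/mol makes 59.9 kcal/mol, against 59.7 kcal/mol computed: 0.2 kcal/mol apart, inside the margin.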